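Question: which bonds must be made and broken between the labelled atoms in `[CH:2]#[N+:9][S-:7].C[C:8](C)=[CH:5]c1ccccc1>>C[C:8]1(C)[S:7][N:9]=[CH:2][C@@H:5]1c1ccccc1`, and what stands at those atoms?

The step drawn here, read from left to right, is a 1,3-dipolar cycloaddition of a nitrile sulfide to an alkene.

Two new bonds have to be made, C2-C5 and S7-C8. No atom leaves its partner, and no bond is broken outright: C2-N9 drops to a double bond, and C5-C8 drops to a single bond. The nitrile sulfide `[CH:2]#[N+:9][S-:7]` is a chain of three heavy atoms. C2 bears one hydrogen and is triply bonded to N9, which carries a formal positive charge, while S7 at the other end carries a formal negative charge. The alkene `C[C:8](C)=[CH:5]c1ccccc1` has two methyl groups on C8, and one hydrogen and a phenyl ring on C5. The product is `C[C:8]1(C)[S:7][N:9]=[CH:2][C@@H:5]1c1ccccc1`, with no formal charge on any atom. Its ring has five members: one sulfur, one nitrogen and three carbons. The new bond C2-C5 joins the hydrogen-bearing carbon of the nitrile sulfide to the phenyl-bearing carbon of the alkene, and the new bond S7-C8 joins sulfur to the carbon with the two methyl groups. C5 has four different substituents in the product, and the drawing gives it one configuration.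

Only the level of the energy changes: the geometries are those of B3LYP-D3(BJ)/def2-SVP; reaction energies are differences between the separate, relaxed molecules of the two sides; the energies are electronic, in the gas phase. For this step the calculation gives a reaction energy of -46.0 kcal/mol at M06-2X/def2-TZVP and of -51.9 kcal/mol at ωB97M-V/def2-TZVP: a shift of -5.9 kcal/mol. Over 792 counted steps of this class, the median shift is -6.0 kcal/mol and eight of ten fall between -6.6 kcal/mol and -5.3 kcal/mol; this step, one of those counted, lies inside that span. For a further step of this class, the class's rule gives its reaction energy at ωB97M-V/def2-TZVP as the one at M06-2X/def2-TZVP less 6.0 kcal/mol, usually to within 0.7 kcal/mol, that span's farthest reach from its median; the margin tells how well the one level can stand in for the other in this class, not how accurate either is. This step by the rule: -46.0 kcal/mol less 6.0 kcal/mol comes to -52.0 kcal/mol, against -51.9 kcal/mol at ωB97M-V/def2-TZVP, 0.1 kcal/mol away, inside the margin.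

How often such an estimate holds was counted on some computed cases of the class; for further cases it may hold less often.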